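`F/[CH:1]=[CH:2]/[CH:5]=[CH2:6].COC(=O)[CH:8]=[CH2:3]`

The forecaster reasoned at once that the ester on C8 should make C3 the more electron-poor end of its double bond. It also thought that the fluorine on C1 would act as an inductive withdrawer and a weak donor.

As drawn, from left to right, this step is a Diels-Alder reaction.

Partner A is `[CH2:6]=[CH:5]/[CH:2]=[CH:1]/F`, which bears C1, C2, C5 and C6, and partner B is `[CH2:3]=[CH:8]C(=O)OC`, which bears C3 and C8.

You can read the bookkeeping straight off the drawing. Two bonds form, C6-C3 and C1-C8, and the product is a six-membered ring. C5-C2 rises to a double bond, while C6-C5, C2-C1 and C3-C8 each drop to a single bond. C1 carries the fluorine, C8 carries the ester, and C6 and C3 are the unsubstituted methylene ends.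

So where should the two new bonds stand at the transition state? The forecaster argued that C6 should be the most nucleophilic end and C3 the most electrophilic one, so it expected C6-C3 to be the shorter bond. The forecaster reasoned that C1-C8 would stay considerably longer, since it joins the two carbons that carry the fluorine and the ester.

And how hard should the step be? The forecaster judged that the fluorine should deactivate its partner somewhat, and it expected some energy to be spent on conformation before reaction.

What should the transition state look like? The forecaster pictured a moderately activated pair with both forming bonds still long and the ring only partly formed, so it expected an early transition state.

Now turn to the calculation, and take the bonds one at a time. For the bond between the two unsubstituted ends, the optimised structure has a C6-C3 distance of 2.09 Å at the transition state, and the path ends at a C6-C3 distance of 1.53 Å at the product end of the path.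

The blind forecast of 2.18 Å for C6-C3 at the transition state came out 0.09 Å too long, which counts as a hit.

Now look at the bond between the two substituted carbons, where the structure has a C1-C8 distance of 2.46 Å.

The forecast of 2.45 Å for C1-C8 came out 0.01 Å too short, which counts as a hit.

How far has each bond come? You need a measure for that: by bond order is meant the Wiberg bond order in the IAO basis, by charge the IAO charge, at B3LYP-D3(BJ)/def2-SVP. The new bonds stand at a bond order of 0.45 for C6-C3 at the transition state and a bond order of 0.24 for C1-C8. Along the old chain, the centre shows a bond order of 1.36 for C5-C2, flanked by a bond order of 1.46 for C6-C5 and a bond order of 1.51 for C2-C1. The remaining bond, in the acrylate, stands at a bond order of 1.47 for C3-C8. Put as progress, C6-C3 has made 44% of its change in bond order, and C1-C8 has made 24% of its change in bond order. The two forming bonds have made 34% of their change in bond order on average.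

The blind forecast that the transition state would be early holds: this is an early transition state.

What does it cost to reach this geometry? Fix the convention for the energies: the level is ωB97X-D/def2-SVP//B3LYP-D3(BJ)/def2-SVP in the gas phase and the energies are given in electronic energy, unless something else is named; a barrier is counted from the separated molecules. Split the transition state into its parts, and the 18.1 kcal/mol of electronic energy to distort partner A, the 8.9 kcal/mol of electronic energy to distort partner B and the electronic interaction energy of -17.4 kcal/mol between them add up to the barrier of 9.6 kcal/mol in electronic energy above the separated molecules at B3LYP-D3(BJ)/def2-SVP in the gas phase.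

Where does the step end up? The calculation places it at a reaction energy in electronic energy between the separate, relaxed molecules of the two sides at ωB97X-D/def2-SVP//B3LYP-D3(BJ)/def2-SVP in the gas phase that comes to -54.0 kcal/mol.

And how high is the climb on the way there? The answer is a barrier in electronic energy above the separated molecules at ωB97X-D/def2-SVP//B3LYP-D3(BJ)/def2-SVP in the gas phase that comes to 13.8 kcal/mol. The blind forecast of 18.5 kcal/mol for the barrier in electronic energy above the separated molecules at ωB97X-D/def2-SVP//B3LYP-D3(BJ)/def2-SVP in the gas phase came out 4.7 kcal/mol too high. On the same geometries the more reliable ωB97M-V/def2-TZVP gives this step a barrier of 16.8 kcal/mol and a reaction energy of -48.1 kcal/mol.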